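Start with the ring in which the bonds change: at the transition state of `CC/[CH:8]=[N+:9](/C)[CH2-:4].C[C:1]#[C:5]Br>>CC[C@H:8]1[N:9](C)[CH2:4][C:1](C)=[C:5]1Br`, the reacting atoms C8, N9, C4, C1 and C5 form a ring of five atoms. What does each reactant bring to that ring? From `[CH2-:4]/[N+:9](C)=[CH:8]\CC` you take a chain of three atoms. C8 carries an ethyl group and a hydrogen, N9 carries a methyl group and the formal positive charge, and C4 is a methylene end with the formal negative charge. As drawn, C8 and N9 share a double bond, while N9 and C4 share a single bond. From `C[C:1]#[C:5]Br` you take two atoms, joined by a triple bond: C1 carries a methyl group and C5 carries the bromine. Three atoms and two atoms make the five you started with.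

Which end meets which? Look at the product, `CC[C@@H:8]1[C:5](Br)=[C:1](C)[CH2:4][N:9]1C`. There the carbon with the ethyl group is bonded to the carbon with the bromine, so C8-C5 is a new bond. The methylene carbon is bonded to the carbon with the methyl group, so C4-C1 is the other new bond. Two bonds form, and the two reactants become one ring. What happens to the multiple bonds you drew? C8-N9 drops to a single bond, and a double bond remains between C1 and C5 in place of the triple bond. The product carries no formal charges, and N9 now has three single bonds. How high is the pass on the way to this ring?

Energies are electronic, at B3LYP-D3(BJ)/def2-SVP; the barrier is counted from the complex of the two partners; each number in a solvent rests on single points at the gas-phase geometries and is set against the gas phase; 0.5 kcal/mol or less counts as about the same. For this step the calculation gives a barrier of 4.6 kcal/mol in the gas phase. With the conductor-like model, acetonitrile lowers the barrier by 0.1 kcal/mol; toluene leaves it unchanged to the tenth of a kcal/mol: both count as about the same as in the gas phase. With SMD, acetonitrile lowers the barrier by 0.4 kcal/mol; toluene lowers it by 0.2 kcal/mol: both count as about the same as in the gas phase. For each solvent the two continuum models, the conductor-like one and SMD, give barriers within 0.5 kcal/mol of each other. The charges are IAO charges. The labelled atoms are C8, N9 and C4 of the chain of three and the two triple-bonded carbons C1 and C5, and at them C8-C5 and C4-C1 form, C8-N9 drops to a single bond and C5-C1 drops to a double bond. Signs aside, the labelled atoms bear about as much charge at the transition state as at the reactant end of the path. Of every 100 steps computed alike whose labelled atoms bear about as much charge, signs aside, at the transition state, acetonitrile in the conductor-like model lowers the barrier in 51, leaves it about the same in 33 and raises it in 16: this step is one of the 33 with about the same barrier; in SMD acetonitrile leaves this step's barrier about the same.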